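`CC(C)[C:9](C)=[C:1]=O.FC(F)(F)[CH:6]=[O:3]>>CC(C)[C@:9]1(C)[C:1](=O)[O:3][C@@H:6]1C(F)(F)F`

`CC(C)[C:9](C)=[C:1]=O.CC(C)[CH:6]=[O:3]>>CC(C)[C@:9]1(C)[C:1](=O)[O:3][C@@H:6]1C(C)C`

Each of the two reactions drawn here, read from left to right, is a [2+2] cycloaddition of a ketene with a carbonyl compound to a beta-lactone.

In the trifluoromethyl member and the isopropyl member alike, the ketene is the same molecule. Its central carbon, C1, carries a double bond to its own oxygen and another to C9, and C9 bears a methyl group and an isopropyl group. The partner in each reaction is an aldehyde, with C6 as the carbonyl carbon, O3 as the carbonyl oxygen, and one hydrogen on C6. Two bonds form, C9-C6 and C1-O3, so the end carbon of the ketene joins the aldehyde carbon and the central carbon of the ketene joins the aldehyde oxygen. C9-C1 drops to a single bond, and C6-O3 drops to a single bond. The one change between the two reactions is the group on C6: a trifluoromethyl group in the trifluoromethyl member, an isopropyl group in the isopropyl member. It sits directly on a reacting atom, one that gains a bond. Each product is a beta-lactone, a four-membered ring of three carbons and one oxygen. In it, C1 keeps its outer oxygen as a carbonyl, C9 holds the methyl and isopropyl groups, and C6 holds its hydrogen and the changed group.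

No lower barrier is named where the two lie within 1.0 kcal/mol; one set of geometries, from the gas phase, serves both media; electronic energy and the level B3LYP-D3(BJ)/def2-SVP apply to every barrier here; for either member a barrier is the height above the separated molecules.

In the gas phase the barrier is 18.1 kcal/mol for the trifluoromethyl member and 22.9 kcal/mol for the isopropyl member; the trifluoromethyl member's is the lower by 4.8 kcal/mol.

In a conductor-like polarizable continuum model of toluene, the trifluoromethyl member has a barrier of 17.0 kcal/mol and the isopropyl member one of 23.0 kcal/mol; between the two lies a gap of 6.0 kcal/mol, the trifluoromethyl member being the lower.

Going from the gas phase to the conductor-like model of toluene, the barrier of the trifluoromethyl member moves by -1.1 kcal/mol, that of the isopropyl member by +0.1 kcal/mol: the gap (the isopropyl member's barrier less the trifluoromethyl member's) goes from +4.8 kcal/mol to +6.0 kcal/mol and so moves by 1.2 kcal/mol.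

With 458 pairs of 356 reactions of this class counted, by size, the median move is 0.5 kcal/mol for a barrier and 0.3 kcal/mol for a gap, and eight gaps of ten move by 0.7 kcal/mol or less; among the 335 pairs with a called gap in the gas phase the order is the same in the conductor-like model of toluene for 318, the other way round for none and too close to call for 17; the count takes in this pair too.

As for a further pair of this class, carry the gap over from the gas phase to the conductor-like model of toluene unchanged and allow 0.7 kcal/mol, which covers eight cases of ten; a single barrier moves further, though by less than twice as much: 0.5 kcal/mol in the median against 0.3 kcal/mol; what is counted is what the change of medium does to a pair's gap, not the error of the continuum model.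

Here the gap moves by 1.2 kcal/mol, which is beyond the allowance of 0.7 kcal/mol; the order of the two holds, with the trifluoromethyl member the lower in the gas phase as in the conductor-like model of toluene.

How often such an estimate holds was counted on some computed cases of the class; for further cases it may hold less often.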